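`[H]/N=[C:1](/C[O:2][CH:4]=O)[N:5]=C`

The ring of atoms in which the bonds change, four of them at the saddle point, is made up of C1, O2, C4 and N5 in `[H]/N=[C:1](/C[O:2][CH:4]=O)[N:5]=C>>[H]/N=[C:1]1/C[O:2]1.C=[N:5][CH:4]=O`. This step is classed by the bonds that change in it: a carbon-nitrogen bond forms, a carbon-oxygen bond forms, a carbon-nitrogen bond breaks and a carbon-oxygen bond breaks; the other members are steps that start from one molecule, taken from two public data sets and computed anew, that share this pattern. Of a structure only the changing bonds, and which of them have an atom in common, decide on membership; 9 non-hydrogen atoms is the largest member's size. The reactant is one open-chain molecule with a branch at C1. C1 carries a double bond to an imine nitrogen that bears one hydrogen, a single bond to a methylene carbon, and a single bond to N5. The methylene carbon is joined to O2, and O2 is joined to C4, the carbon of a formyl group, which bears one hydrogen and a double bond to oxygen. N5 has a double bond to a methylene end and a single bond to C1. C4-O2 breaks, C1-N5 breaks, C4-N5 forms and C1-O2 forms, in the same step. Two molecules result. In one, a new ring of three atoms joins C1, the methylene carbon and O2, and C1 keeps its double bond to the imine nitrogen outside that ring. In the other, N5 now bears the formyl carbon C4 and its methylene end. In this class one molecule passes through the saddle point; level, geometries and harmonic frequencies: B3LYP-D3(BJ)/def2-SVP, gas phase; both barriers count from the minimum at the reactant end of the path. Zero-point energy is what a molecule's vibrations keep at absolute zero; a barrier takes in its change from starting point to saddle point. A correction of -2.8 kcal/mol leads from this step's barrier of 76.2 kcal/mol in electronic energy to 73.4 kcal/mol with zero-point energy. 104 of this class's steps give a median correction of -4.0 kcal/mol; their middle four fifths span -4.6 kcal/mol to -2.8 kcal/mol; the step told here lies at the upper end of that range. With only the electronic barrier of a further step in hand: take off 4.0 kcal/mol, keep 1.2 kcal/mol as margin; at least four of five counted steps lay inside. Applied here the rule yields 72.2 kcal/mol, the calculation 73.4 kcal/mol; that leaves 1.2 kcal/mol, which is inside the margin.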